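Take the reaction as drawn: `CC(C)c1noc(N(C[CH:4]=[CH2:6])C(=O)[C@@H]2CCCCN2C(=O)N2CCS(=O)(=O)CC2)[c:7]1>>CC(C)c1noc2[c:7]1[CH2:6][CH:4]CN2C(=O)[C@@H]1CCCCN1C(=O)N1CCS(=O)(=O)CC1`. What sits on the reacting atoms? C7 is a ring carbon of the isoxazole and carries the radical. One neighbour of C7 bears the isopropyl group, and the other bears the amide nitrogen. That nitrogen also holds the allyl group, with C6 as its terminal methylene carbon and C4 as its inner carbon. Which bonds change? C6-C7 forms, and C6-C4 becomes single. In the product, the unpaired electron sits on C4.

What happens here is an attack of an aryl radical on an allyl group that closes a six-membered ring.

What would you expect from the structures alone? The forecaster reasoned that a radical of this kind was very reactive and that turning the alkene double bond into a new carbon-carbon bond would release much energy. It expected an early transition state with a long forming bond. The forecaster expected the ring constraint to shorten that bond a little. The forecaster argued that the three-atom link through the amide nitrogen had to bring the far end of the alkene over the radical orbital, and that this would cost some energy. The barrier should therefore lie above that of the same addition between two separate molecules.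

Now, how do the reacting carbons look at the saddle point? The calculation gives a C6-C7 separation of 2.35 Å at the transition state, with C6-C4 at 1.35 Å in the transition state. The forecast of 2.30 Å for C6-C7 was 0.05 Å too short. Set beside that, you have C6-C4 of length 1.32 Å at the start of the path. For comparison, the new ring carries a C6-C7 distance of 1.49 Å at the product end, along with C6-C4 of length 1.50 Å at the end of the path.

How high is the climb? Gas-phase electronic energy is meant, counted from the minimum on the reactant side. The source of energies and geometries is a neural network potential named OrbMol v2. This step has a 2.6 kcal/mol barrier. The blind guess of 7.0 kcal/mol for the barrier came out 4.4 kcal/mol too high. And the energy of the product side? The step comes with a reaction energy that comes to -44.9 kcal/mol from start to end of the path. The path began from one initial conformer. The potential aims to copy ωB97M-V/def2-TZVPD.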